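The ring of `C[C:1]1=[CH:5][CH:3]=[C:7](c2ccccc2)[CH2:2][S:4](=O)(=O)[CH2:8]1` has seven atoms. The sulfur S4 carries two oxygen atoms and is bonded to the two methylene carbons C2 and C8. C2 is bonded to C7, which bears the phenyl group, and C8 is bonded to C1, which bears the methyl group. The ring double bonds are C1-C5 and C3-C7, joined through C3-C5.

The step as drawn is `C[C:1]1=[CH:5][CH:3]=[C:7](c2ccccc2)[CH2:2][S:4](=O)(=O)[CH2:8]1>>C[C:1](/[CH:5]=[CH:3]\[C:7](c1ccccc1)=[CH2:2])=[CH2:8].O=[S:4]=O`.

The step drawn here, read from left to right, is a cheletropic loss of sulfur dioxide from a 2,7-dihydrothiepine 1,1-dioxide to a hexa-1,3,5-triene whose middle double bond is cis along the chain.

C2-S4 and C8-S4 are the two bonds that break, and sulfur dioxide stands on the right beside the open triene. In the drawing, C2-C7, C1-C8 and C3-C5 rise to double bonds, while C7-C3 and C5-C1 drop to single bonds.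

The forecaster reasoned that a step of this class should need heating but no harsh conditions, and it inferred its barrier from that. The forecaster expected C2-S4 to lengthen before C8-S4 on the mistaken premise that the phenyl group on C7 should spread the electron deficiency developing at C2, which the methyl group on C1 could not match at C8; in fact C7 is the middle carbon of the allyl unit that starts at C2, so that deficiency cannot spread into the phenyl group. On that premise, the difference should be large enough for a path in two stages, with C2-S4 stretching in the one and C8-S4 letting go in the other. The forecaster judged the step close to thermoneutral and expected a central transition state from that.

The two bonds at S4 are the ones to follow along the path. The bond orders are of Wiberg's kind, in the IAO basis and the charges are IAO charges. For the energies, barriers are counted from the minimum at the reactant end of the path; unless something else is named they are given in electronic energy, in the gas phase, at B3LYP-D3(BJ)/def2-SVP.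

Where on the path does the transition state lie? The transition state lies at 51% of the stretch of the path in which the bonds change. For the two bonds at S4, 51% into the stretch of the path in which the bonds change, the electronic energy at B3LYP-D3(BJ)/def2-SVP in the gas phase stands at 23.2 kcal/mol above the minimum at the reactant end of the path; C2-S4 is 2.19 Å long (bond order 0.39), C8-S4 is 2.54 Å long (0.18). The blind forecast that the transition state would be central does not hold: judged by how far the bond changes have come at the transition state, 63% on average (under 40% early, over 60% late), the transition state is late; the per cent of the stretch says where it lies on the way, which is another measure.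

How high is the climb? The calculation gives a barrier of 39.6 kcal/mol in electronic energy above the minimum at the reactant end of the path at ωB97M-V/def2-TZVP//B3LYP-D3(BJ)/def2-SVP in the gas phase. Along the path itself it comes to a barrier of 23.2 kcal/mol in electronic energy above the minimum at the reactant end of the path at B3LYP-D3(BJ)/def2-SVP in the gas phase. The blind forecast of 30.0 kcal/mol for the barrier in electronic energy above the minimum at the reactant end of the path at B3LYP-D3(BJ)/def2-SVP in the gas phase came out 6.8 kcal/mol too high.

Do C2-S4 and C8-S4 change together or one after the other? C8-S4 reaches half of its change at 34% of the stretch of the path in which the bonds change, and C2-S4 reaches half of its change at 51% of that stretch. At the transition state, C8-S4 is further along than C2-S4. On the sequence of the two bonds, the blind forecast that C2-S4 would change before C8-S4 along the path does not hold: along the path C2-S4 lags behind C8-S4. As to the shape of the path, the forecast that the path would run in two stages does not hold: the path has a single stage.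

Turning back to S4 and its two bonds, 100% into the stretch of the path in which the bonds change, the electronic energy at B3LYP-D3(BJ)/def2-SVP in the gas phase stands at 18.1 kcal/mol above the minimum at the reactant end of the path; C2-S4 is 2.69 Å long (bond order 0.10), C8-S4 is 2.98 Å long (0.02).

The point at 100% of that stretch is not the path's end: its energy stands 4.2 kcal/mol above the minimum at the product end of the path. For the step as a whole, the calculation arrives at a reaction energy in electronic energy between the minima at the two ends of the path at B3LYP-D3(BJ)/def2-SVP in the gas phase that comes to 13.9 kcal/mol. At this level and between these minima, the step is more uphill than the forecaster's guess of close to thermoneutral. This step's reaction energy is better taken from ωB97M-V/def2-TZVP, which on the same geometries gives +23.2 kcal/mol.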